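Which bonds have to be made and broken in `C/[N:1]=[CH:3]/[C:2](C1CC1)=[CH:8]\[O:4][SiH:5](C)C>>C[N:1](/[CH:3]=[C:2](/C1CC1)[CH:8]=[O:4])[SiH:5](C)C`? N1-Si5 forms. O4-Si5 breaks. The step drawn here, read from left to right, is a 1,5-shift of a silyl group from oxygen to nitrogen.

What is the molecule on the left? It is an imine and a silyl enol ether in one chain. N1 carries a methyl group and a double bond to C3. C3, with one hydrogen, is bonded to C2. C2 bears a cyclopropyl group and a double bond to C8. C8, with one hydrogen, is bonded to O4, and O4 is bonded to Si5, which carries one hydrogen and two methyl groups.

What is the molecule on the right? It is an enamine that bears an aldehyde group on C2. N1 now has three single bonds, to its methyl group, to C3 and to Si5, and O4 is bonded to C8 alone, as the aldehyde oxygen.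

How do the bonds of the chain between N1 and O4 change? N1-C3 drops to a single bond, C3-C2 rises to a double bond, C2-C8 drops to a single bond, and C8-O4 rises to a double bond.

Both levels are run on one set of geometries, from B3LYP-D3(BJ)/def2-SVP; all energies are electronic energies in the gas phase; by reaction energy is meant the difference between the reactant and the product, each at its lowest located minimum. From M06-2X/def2-TZVP to ωB97M-V/def2-TZVP this step's reaction energy goes from 4.3 kcal/mol to 2.1 kcal/mol: the reaction energy shifts by -2.2 kcal/mol. Among the 66 steps counted for this class, the same change of level shifts the reaction energy by -1.4 kcal/mol in the median, by -2.1 kcal/mol to -0.7 kcal/mol in eight of ten; this step, one of those counted, lies under that span. Given a further step of the class, its reaction energy at M06-2X/def2-TZVP less 1.4 kcal/mol stands for the one at ωB97M-V/def2-TZVP; 0.7 kcal/mol is the margin, as far as that span reaches from the median; that margin is on the change of level alone. Applied to this step, the rule turns 4.3 kcal/mol into 2.9 kcal/mol (less 1.4 kcal/mol); the value computed at ωB97M-V/def2-TZVP is 2.1 kcal/mol, a gap of 0.8 kcal/mol, outside the margin.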